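`[BH3-:5][NH3+:1].C[C:8](C)=[N:2]c1cccnc1>>[BH2:5][NH2:1].C[CH:8](C)[NH:2]c1cccnc1`

`[BH3-:5][NH3+:1].COC(=O)C[N:2]=[C:8](C)C>>[BH2:5][NH2:1].COC(=O)C[NH:2][CH:8](C)C`

The pair shown is made of two reactions of a single class: from left to right as drawn, a transfer of two hydrogens from an amine borane to an imine each time.

One group on N2 is all that separates the two structures: a 3-pyridyl ring in the 3-pyridyl member, a (methoxycarbonyl)methyl group in the (methoxycarbonyl)methyl member. On the left-hand side of each reaction stand two molecules: the amine borane, with H5 on B5, H1 on N1 and a formal charge on each of B5 and N1, and the imine, with a double bond between C8 and N2. On the right-hand side stand the uncharged compound of B5 and N1, which has lost H5 and H1, and the amine, in which the former H1 is bonded to N2 and the former H5 to C8. The right-hand side has the new bonds H1-N2 and H5-C8; H1-N1 and B5-H5 are gone, and C8-N2 drops to a single bond. On both sides of both reactions the changed group is attached directly to N2, an atom whose bonds change, and N2 lies between that group and C8. In the 3-pyridyl member, N2 is bonded to a ring carbon, and the ring nitrogen lies two bonds away from that carbon. In the (methoxycarbonyl)methyl member, N2 is bonded to a methylene carbon, and the ester carbonyl carbon is attached to that methylene carbon.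

Lower means more negative or less positive, and a lower member is named only where the two differ by more than 1.0 kcal/mol; in the solvent model no structure is relaxed again: reactants and products stand as optimised in the gas phase; right-hand side less left-hand side, taken between the separate, relaxed molecules of the two sides: that is either member's reaction energy; the four reaction energies are electronic energies, computed at B3LYP-D3(BJ)/def2-SVP. In the gas phase, -29.1 kcal/mol is computed as the reaction energy of the 3-pyridyl member, -27.9 kcal/mol as that of the (methoxycarbonyl)methyl member: a difference of 1.2 kcal/mol, and the 3-pyridyl member lies lower. Taken in a conductor-like polarizable continuum model of toluene, the reaction energy is -23.2 kcal/mol in the 3-pyridyl member's case and -21.4 kcal/mol in the (methoxycarbonyl)methyl member's; the difference comes to 1.8 kcal/mol, and the lower value belongs to the 3-pyridyl member. Run the (methoxycarbonyl)methyl member's reaction forwards and the 3-pyridyl member's backwards, on paper: the energy of that exchange is the (methoxycarbonyl)methyl member's reaction energy less the 3-pyridyl member's. Putting the conductor-like model of toluene in place of the gas phase shifts the 3-pyridyl member's reaction energy by +5.9 kcal/mol and the (methoxycarbonyl)methyl member's by +6.5 kcal/mol; the difference reads +1.2 kcal/mol in the gas phase and +1.8 kcal/mol in the conductor-like model of toluene and so changes by 0.6 kcal/mol. The count for this class covers 151 pairs built from 125 reactions: this change of medium shifts a reaction energy by 6.0 kcal/mol and the difference within a pair by 0.3 kcal/mol, median sizes; in eight pairs out of ten the difference changes by at most 0.6 kcal/mol; 95 pairs can be ranked in the gas phase, and in the conductor-like model of toluene the ranking is unchanged in 93, reversed in none and lost, as too close, in 2; this pair is part of that count. In the case of one more pair from this class, carry the difference in the gas phase over unchanged; eight times out of ten the difference in the conductor-like model of toluene lies within 0.6 kcal/mol of that; the lower member stays the lower in 93 of 95 pairs that can be ranked; one reaction energy alone shifts by 6.0 kcal/mol in the median, at least double the 0.3 kcal/mol of a difference; the 0.6 kcal/mol reflects how the differences scatter, not how accurate the continuum model is. Held against that rule, this pair's difference changes by 0.6 kcal/mol, within the rule's 0.6 kcal/mol; in the gas phase as in the conductor-like model of toluene, the lower reaction energy belongs to the 3-pyridyl member.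

How often such an estimate holds was counted on some computed cases of the class; for further cases it may hold less often.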